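`CC[N:4]1[CH2:9][CH2:3][C:1]1=O`

C3-C1 and C9-N4 are the two bonds to break in `CC[N:4]1[CH2:9][CH2:3][C:1]1=O>>CC[N:4]=[C:1]=O.[CH2:9]=[CH2:3]`.

The step drawn here, read from left to right, is a [2+2] cycloreversion of a beta-lactam to an alkene and an isocyanate.

Which molecules stand on the two sides? The reactant, `CCN1CCC1=O`, is a ring of four atoms, one nitrogen and three carbons. The product side holds two separate molecules: ethyl isocyanate, `CCN=C=O`, and ethene, `C=C`.

Which labelled atoms end up in which product? The isocyanate holds N4 and C1, and ethene holds C9 and C3.

What is new on the product side? N4-C1 rises to a double bond, and C1 then carries two double bonds, one to N4 and one to its oxygen. C3-C9 also rises to a double bond.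

What sits at the reacting atoms? N4 bears the ethyl group and C1 the carbonyl oxygen. C3 and C9 are methylene carbons, each with two hydrogens.

Electronic energies in the gas phase are used throughout; a reaction energy is the difference between the separate, relaxed molecules of the two sides; both levels are run on one set of geometries, from B3LYP-D3(BJ)/def2-SVP.

For this step the calculation gives a reaction energy of 18.9 kcal/mol at B3LYP-D3(BJ)/def2-SVP and of 12.4 kcal/mol at B3LYP-D3(BJ)/def2-TZVP; the shift is -6.5 kcal/mol.

In this class, with 46 steps counted, shifts run from -7.4 kcal/mol to -6.4 kcal/mol in eight cases of ten, with a median of -6.6 kcal/mol; this step, one of those counted, lies inside that span.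

Given a further step of the class, take 6.6 kcal/mol off the value at B3LYP-D3(BJ)/def2-SVP, and the result estimates that step's reaction energy at B3LYP-D3(BJ)/def2-TZVP, with a margin of 0.8 kcal/mol, as far as that span reaches from the median; such a margin covers the move from one level to the other and says nothing of the error left at the second.

This step by the rule: 18.9 kcal/mol less 6.6 kcal/mol comes to 12.3 kcal/mol; at B3LYP-D3(BJ)/def2-TZVP the calculation gives 12.4 kcal/mol; the difference, 0.1 kcal/mol, is inside the margin.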